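Two dienes are drawn, the methoxy member `[CH2:2]=[CH:1][CH2:7][C@@H:8]([CH:3]=[CH2:9])OC` and the isopropyl member `[CH2:2]=[CH:1][CH2:7][C@@H:8]([CH:3]=[CH2:9])C(C)C`, and they differ in one group only. That group sits on C8, which is also bonded to C7 and to C3. What does the step do to these atoms? The labelled reaction of the methoxy member is `CO[C@@H:8]([CH2:7][CH:1]=[CH2:2])[CH:3]=[CH2:9]>>CO/[CH:8]=[CH:3]/[CH2:9][CH2:2][CH:1]=[CH2:7]`. C7-C8 breaks and C2-C9 forms. C8-C3 rises to a double bond and C1-C7 rises to a double bond, while C2-C1 and C3-C9 drop to single bonds. The isopropyl member changes the same bonds, and in both members the reacting atoms form a ring of six atoms at the transition state, a chair. The varied group thus stands directly on an atom whose bond breaks, and in the product it stands on a double bond.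

What should such a group do to the barrier? The forecaster pictured C8 taking on electron-deficient and radical-like character as C7-C8 stretched. The forecaster reasoned that an oxygen lone pair would stabilize such a centre much better than an isopropyl group could. It also reasoned that the oxygen on the new double bond would bring a stabilizing interaction already partly felt at the transition state. The forecaster concluded that both effects would give the methoxy member the lower barrier. It expected the effect to stay moderate with the bond breaking only partial.

Barriers are counted from the reactant at its lowest located minimum; unless something else is named they are given in electronic energy, in the gas phase, at ωB97M-V/def2-TZVP//B3LYP-D3(BJ)/def2-SVP. The blind forecast that the methoxy member would have the lower barrier does not hold: the barrier in electronic energy above the reactant at its lowest located minimum at ωB97M-V/def2-TZVP//B3LYP-D3(BJ)/def2-SVP in the gas phase for the methoxy member, 39.3 kcal/mol, is higher than that for the isopropyl member, 37.9 kcal/mol. From one member to the other, the barrier in electronic energy above the reactant at its lowest located minimum at ωB97M-V/def2-TZVP//B3LYP-D3(BJ)/def2-SVP in the gas phase of the methoxy member lies 1.4 kcal/mol above that of the isopropyl member. Now the size of that gap: the blind forecast of 2.5 kcal/mol for the gap by which the methoxy member would lie below the other, both barriers taken in electronic energy above the reactant at its lowest located minimum at ωB97M-V/def2-TZVP//B3LYP-D3(BJ)/def2-SVP in the gas phase, came out 3.9 kcal/mol too large.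

What has to be known next is how each transition state looks. The group stands on C8. The bond to ask about now is C7-C8, the one that breaks at that atom. The bond orders are of Wiberg's kind, in the IAO basis, at B3LYP-D3(BJ)/def2-SVP. The two members are about the same in the mean share of their change in bond order that the two forming and breaking bonds have made and the share of its change in bond order that C7-C8 has made, all at the transition state. And C2-C9, whose atoms carry no varied group? C2-C9 has made 40% of its change in bond order at the transition state of the methoxy member, and C2-C9 has made 45% of its change in bond order at the transition state of the isopropyl member.

How evenly do the changes run across the reacting bonds? The synchronicity at the transition state of the isopropyl member, 0.93, is larger than that at the transition state of the methoxy member, 0.86. Where on the path do the two saddle points stand? The transition state is central in both members. Where does the step end? The reaction energy in electronic energy between the separate, relaxed molecules of the two sides at ωB97M-V/def2-TZVP//B3LYP-D3(BJ)/def2-SVP in the gas phase for the isopropyl member, -1.9 kcal/mol, and that for the methoxy member, -2.8 kcal/mol, are about the same. And the barriers at the level that supplied the geometries? The barrier in electronic energy above the reactant at its lowest located minimum at B3LYP-D3(BJ)/def2-SVP in the gas phase for the isopropyl member, 31.7 kcal/mol, and that for the methoxy member, 32.2 kcal/mol, are about the same.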